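`CC(C)/[CH:3]=[S+:6]/[O-:2].C1CC1[C:4]#[CH:9]`

Five atoms make up the ring in which the bonds change: C3, S6 and O2 of the sulfine, and C4 and C9 of the alkyne. The sulfine is `CC(C)/[CH:3]=[S+:6]/[O-:2]`. Its carbon, C3, bears one hydrogen and an isopropyl group and is double-bonded to a sulfur that carries an oxygen. As drawn, S6 has the positive charge and O2 the negative one, and the isopropyl group stands trans to O2 across the C3-S6 double bond. The other partner is `C1CC1[C:4]#[CH:9]`, cyclopropylacetylene, a terminal alkyne. Its inner carbon, C4, carries the cyclopropyl ring, and its end carbon, C9, carries only a hydrogen.

The two molecules join at both ends of the chain C3, S6, O2. C3-C4 forms between the carbon with the isopropyl group and the carbon with the cyclopropyl ring, and O2-C9 forms between the oxygen and the terminal carbon. In the same step, C3-S6 drops to a single bond and the triple bond C4-C9 becomes a double bond.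

The product is `CC(C)[C@H:3]1[S:6][O:2][CH:9]=[C:4]1C1CC1`, with a five-membered ring of one sulfur, one oxygen and three carbons. Going round it, the order is C3, S6, O2, C9, C4, and back to C3. Sulfur and oxygen now stand side by side in the ring, and neither has a formal charge. The isopropyl group stays on C3, which keeps its hydrogen and is drawn with one definite configuration. The cyclopropyl ring stays on C4, one end of the ring's double bond. C9, the other end, keeps its hydrogen and is now bonded to oxygen. The two groups thus end up on neighbouring ring carbons.

This reaction's class has a card, which rests on 49 reactions of our own computing; each is, as drawn, a 1,3-dipolar cycloaddition of a sulfine (a thiocarbonyl oxide) to an alkyne, and has a path that joins its two ends; all of them are computed here along the path that bonds the substituted carbon of the alkyne to the carbon end of the dipole, and vary in the group trans to the oxygen on the thiocarbonyl S-oxide's hydrogen-bearing carbon and in the group on the triple bond. The level is ωB97M-V/def2-TZVP//B3LYP-D3(BJ)/def2-SVP in the gas phase, the energies are electronic, and a barrier counts from the separated molecules. The card's median barrier is 16.8 kcal/mol, and eight of ten of its barriers lie between 14.8 kcal/mol and 23.4 kcal/mol. The card's test on itself: each member is left out in turn and given the median of the others; the mean absolute error is 2.6 kcal/mol, and 53% of the estimates lie within two kcal/mol. Left out in its turn, this reaction is given 16.8 kcal/mol. Calculated, the barrier is 23.4 kcal/mol. Against the card's middle eight tenths this barrier lies at the span's upper edge. At 6.6 kcal/mol too low, the estimate's miss is larger than the card's mean error of 2.6 kcal/mol. At the saddle point, for C3-C4 eight of ten of the card's reactions have 2.29 Å to 2.43 Å, the card estimates 2.35 Å, and the calculation gives 2.26 Å; for O2-C9 eight of ten of the card's reactions have 1.92 Å to 2.09 Å, the card estimates 2.02 Å, and the calculation gives 2.10 Å. The saddle point is early, judged by how far the bond changes have come.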